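The diene `N#C[C:4]([CH:6]=[CH2:7])=[CH2:8]` has two methylene ends, C7 and C8, and two inner carbons: C6, which bears one hydrogen, and C4, which bears a cyano group. In the other reactant, `C[C:9](c1ccco1)=[S:3]`, the thiocarbonyl carbon C9 bears a methyl group and a furan ring and is doubly bonded to the sulfur atom S3. One molecule stands on the product side: `C[C@@:9]1(c2ccco2)[CH2:7][CH:6]=[C:4](C#N)[CH2:8][S:3]1`. The step drawn here, read from left to right, is a hetero-Diels-Alder reaction of a diene with a thiocarbonyl compound.

Two bonds are new on the product side: C7-C9 forms between a methylene end of the diene and the thiocarbonyl carbon, and C8-S3 forms between the other methylene end and sulfur. Three double bonds of the reactants are gone: C9-S3 drops to a single bond, C7-C6 drops to a single bond, and C4-C8 drops to a single bond. C6-C4 rises to a double bond, and the cyano group stands on this new double bond at C4. The product has a ring of six atoms, made up of S3, C9, C7, C6, C4 and C8. C9, flat and doubly bonded in the reactant, is a ring carbon with four different substituents in the product, and the product is drawn with a single configuration at this stereocentre.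

Throughout this class two molecules become one; for both reaction energies the reactant side's energy is taken off the product side's: a difference between the separate, relaxed molecules of the two sides; energies, geometries and harmonic frequencies alike come from B3LYP-D3(BJ)/def2-SVP, gas phase. In electronic energy the reaction energy is -33.7 kcal/mol, with zero-point energy -29.7 kcal/mol: this step's correction comes to +4.0 kcal/mol. Zero-point energy is what vibrations hold even at absolute zero, and the correction is its change from the reactant side to the product side; two molecules end as one, so free motion has turned into further vibrations, and the product side holds more zero-point energy. Whatever the class, over 30,156 computed steps in which two molecules become one, the largest with 28 non-hydrogen atoms, the middle one of the corrections is +4.5 kcal/mol; four in five stay between +3.4 kcal/mol and +5.6 kcal/mol; for a similar step of a class not counted here the rule by the count of molecules says: add 4.5 kcal/mol to its electronic reaction energy; margin 1.1 kcal/mol. That count is mostly of cycloadditions, though, and a whole class of any kind can lie outside its margin. Within the class, over 160 counted steps, the correction has its median at +3.9 kcal/mol; +3.1 kcal/mol to +4.7 kcal/mol holds four of five; the step told here stands inside that range. The reaction energy with zero-point energy of a further step of this class is estimated as its electronic reaction energy plus 3.9 kcal/mol, the margin being 0.8 kcal/mol, that range's farthest reach from its median, which covers at least four in five of the counted steps; it is the correction's spread that the margin measures: how accurate the reaction energy is at this level is another matter. For this step the estimate by the count of molecules is -29.2 kcal/mol, the computed value -29.7 kcal/mol: 0.5 kcal/mol away, inside the count's margin of 1.1 kcal/mol. Worked with the class's median, -33.7 kcal/mol plus 3.9 kcal/mol comes to -29.8 kcal/mol, which lies 0.1 kcal/mol from the computed -29.7 kcal/mol, inside the class's margin of 0.8 kcal/mol; here the class's rule comes nearer.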